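`N#C[C:9]#[N+:6][O-:4].COC[C:3]#[N:7]`

Five atoms make up the ring where the bonds change: C9, N6 and O4 from one molecule, C3 and N7 from the other. For the cyano member the reaction as drawn is `N#C[C:9]#[N+:6][O-:4].COC[C:3]#[N:7]>>COC[c:3]1[o:4][n:6][c:9](C#N)[n:7]1`. C9-N7 forms, O4-C3 forms, and the ring closes to the product `COC[c:3]1[n:7][c:9](C#N)[n:6][o:4]1`. Both molecules bring a triple bond into the ring: C9-N6 on one side, N7-C3 on the other, with a formal plus on N6 and a formal minus on O4.

The isopropyl member swaps one partner: `CC(C)[C:9]#[N+:6][O-:4]` comes in, faces the same `COC[C:3]#[N:7]`, and gives `COC[c:3]1[n:7][c:9](C(C)C)[n:6][o:4]1`. The group that varies stands directly on C9, an atom that gains a bond in this step. O4 and C3 each sit one atom removed from C9.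

Open points for later me: what does the swap do to the barrier? Which of the two new bonds responds at the transition state, the one at C9 or the one away from it? And where does charge on the ring atoms shift?

For the energies: here the level is ωB97M-V/def2-TZVP//B3LYP-D3(BJ)/def2-SVP in the gas phase, energies are told in electronic energy and a barrier is measured from the separated molecules, save where something else is named. On the barrier itself, from the cyano member to the isopropyl member the barrier in electronic energy above the separated molecules at ωB97M-V/def2-TZVP//B3LYP-D3(BJ)/def2-SVP in the gas phase goes down by 3.7 kcal/mol, from 13.6 kcal/mol to 9.9 kcal/mol.

Now the two saddle points, and a note on terms: by bond order is meant the Wiberg bond order in the IAO basis, by charge the IAO charge, at B3LYP-D3(BJ)/def2-SVP. The group sits on C9. Bond to look at next: C9-N7. C9-N7 at the transition state of the cyano member, 1.99 Å, is shorter than that bond at the transition state of the isopropyl member, 2.05 Å. Then the bond at the other end of the ring: O4-C3 at the transition state of the cyano member, 2.29 Å, is longer than that bond at the transition state of the isopropyl member, 2.17 Å. As for position along the path, the transition state is early in both members.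

Where does the step end? The reaction energy in electronic energy between the separate, relaxed molecules of the two sides at ωB97M-V/def2-TZVP//B3LYP-D3(BJ)/def2-SVP in the gas phase for the cyano member, -58.5 kcal/mol, is higher than that for the isopropyl member, -59.9 kcal/mol.

Charges next, atom by atom, starting at the carbon that bears the group: the charge on C9 at the transition state of the isopropyl member, 0.13 e, is more positive than that at the transition state of the cyano member, 0.08 e. Over at the oxygen, the charge on O4 at the transition state of the cyano member, -0.31 e, is more positive than that at the transition state of the isopropyl member, -0.38 e. On the carbon that receives O4, the charge on C3 at the transition state of the cyano member, 0.15 e, and that at the transition state of the isopropyl member, 0.15 e, are about the same. That leaves the nitrogen bonding to C9: the charge on N7 at the transition state of the isopropyl member, -0.28 e, is more negative than that at the transition state of the cyano member, -0.22 e.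

Does the barrier go along with the charge on N7 in this pair?

In this pair the lower barrier in electronic energy above the separated molecules at ωB97M-V/def2-TZVP//B3LYP-D3(BJ)/def2-SVP in the gas phase goes with the more negative charge on N7 at the transition state.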